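`CCC[C:1](CCC)=[O+:6][O-:7]`

What happens to the atoms in this step, and how high is its barrier? Take the drawing, where two propyl chains sit on C1 and the oxygens O6 and O7 carry no other group: `CCC[C:1](CCC)=[O+:6][O-:7]>>CCC[C:1]1(CCC)[O:6][O:7]1`. The step drawn here, read from left to right, is a closure of a carbonyl oxide to a dioxirane. On the left, C1 has three neighbours, the two chains and O6, and it is joined to O6 by a double bond. O6 bears a formal positive charge and is bonded to O7, a terminal oxygen with a formal negative charge. The new bond is C1-O7, which forms in this step, and C1-O6 drops to a single bond. The product holds a three-membered ring of one carbon and two oxygens and has no formal charges. C1 now bears two oxygens and two propyl chains, and O6 and O7 each bear two single bonds. Electronic energies in the gas phase, barriers from the reactant at its lowest located minimum; both levels on geometries from B3LYP-D3(BJ)/def2-SVP. Between B3LYP/def2-SVP and B3LYP-D3(BJ)/def2-SVP this step's barrier moves by -0.9 kcal/mol: from 25.6 kcal/mol to 24.7 kcal/mol. In its class 32 steps are computed alike, median move 0.0 kcal/mol; eight of ten are found in the span from -0.9 kcal/mol to +0.3 kcal/mol: this step lies at the lower edge of that span. At 0.0 kcal/mol the class's median move adds little, so the allowance matters most; take what B3LYP/def2-SVP gives for the barrier of a next step computed alike, add the class's median, and the result estimates the B3LYP-D3(BJ)/def2-SVP barrier within an allowance of 0.9 kcal/mol: among the steps counted the allowance covered eight of ten or more. The bare distance between this step's two barriers is 0.9 kcal/mol; the sum with the median is 25.6 kcal/mol, 0.9 kcal/mol the distance left: within the allowance. The 32 steps counted include this step.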